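`C/[CH:8]=[C:4](/NO)[C-:5]=[NH2+:6]`

On seeing the structures, the forecaster thought of the carbon C5 as a centre steadied by its neighbouring nitrogen N6. It reasoned that the lone pair on N6 leans into C5 and that this would make the starting molecule reluctant to react.

Let us put the structures on the board. The reactant is `C/[CH:8]=[C:4](/NO)[C-:5]=[NH2+:6]`, an open chain in which C8 is doubly bonded to C4, C4 is singly bonded to C5, and C5 carries a formal negative charge next to the positively charged N6. The product is `C[CH:8]1[C:5]([NH2:6])=[C:4]1NO`, a ring of three carbons. One new bond is needed: C8-C5 forms. In the drawing, C8-C4 drops to a single bond, C4-C5 rises to a double bond, and C5-N6 drops to a single bond, which leaves N6 as a neutral amino group.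

How high would the barrier be? The forecaster reasoned that the nitrogen would have to withdraw its support from C5 on the way up, and that this loss would be paid for ahead of the top. It also expected the cost of closing so small a ring to be felt already while C8 and C5 approach. The forecaster thought that the substituent on C4 would loosen the C8-C4 double bond and so give some help, and that the methyl group on C8 would matter little. Weighing these, it guessed a barrier of middling height.

On geometry, the forecaster argued that C8 and C5 should begin close to one another, since only C4 lies between them. It reasoned that the distance to be travelled would therefore be short, and that the top should lie near the middle of that travel.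

We turn to the calculation, geometry first. The optimised saddle point, where the reacting atoms form a ring of three atoms, has C8-C5 at 1.92 Å at the transition state, and the forecast of 2.10 Å for C8-C5 was 0.18 Å too long. For scale, the closed ring shows C8-C5 at 1.50 Å at the product end of the path.

How far have the bonds come at that point? A word on definitions: by bond order is meant the Wiberg bond order in the IAO basis, by charge the IAO charge, at B3LYP-D3(BJ)/def2-SVP. At the saddle point we find a C8-C5 bond order of 0.52 at the transition state and a C8-C4 bond order of 1.27. Alongside these stand a C4-C5 bond order of 1.47 and a C5-N6 bond order of 1.32. For the new bond, C8-C5 has covered 51% of the way to its product bond order. On the place of the top along the path, the blind forecast that the transition state would be central holds: the saddle point is central. We also note that the path has a single stage.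

That leaves the energies, and the convention comes with them: unless something else is named, an energy here is an electronic energy at ωB97M-V/def2-TZVP on geometries from B3LYP-D3(BJ)/def2-SVP in the gas phase, and a barrier is counted from the minimum at the reactant end of the path. Ring closure comes with a reaction energy in electronic energy between the minima at the two ends of the path at ωB97M-V/def2-TZVP//B3LYP-D3(BJ)/def2-SVP in the gas phase that comes to 4.3 kcal/mol. For the climb itself, the barrier in electronic energy above the minimum at the reactant end of the path in the gas phase, always with the saddle point and the minima on both sides as optimised at B3LYP-D3(BJ)/def2-SVP, comes to 23.6 kcal/mol at B3LYP-D3(BJ)/def2-SVP, 24.4 kcal/mol at M06-2X/def2-TZVP and 25.2 kcal/mol at ωB97M-V/def2-TZVP. The blind forecast of 20.0 kcal/mol for the barrier in electronic energy above the minimum at the reactant end of the path at ωB97M-V/def2-TZVP//B3LYP-D3(BJ)/def2-SVP in the gas phase was 5.2 kcal/mol too low.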